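`Cl[C:9]#[N+:3][O-:5].FC(F)(F)Oc1ccc([C:7]#[N:4])cc1`

How large is the barrier when a chlorine-bearing nitrile oxide adds to an aryl nitrile, and what margin do I keep on a further reaction of this kind?

The ring of atoms in which the bonds change has five members at the saddle point, C9, N3, O5, C7 and N4, and the reaction as drawn shows where each of them starts and ends: `Cl[C:9]#[N+:3][O-:5].FC(F)(F)Oc1ccc([C:7]#[N:4])cc1>>FC(F)(F)Oc1ccc(-[c:7]2[o:5][n:3][c:9](Cl)[n:4]2)cc1`.

As drawn, from left to right, this step is a 1,3-dipolar cycloaddition of a nitrile oxide to a nitrile.

Take the two molecules in turn. The nitrile oxide, `Cl[C:9]#[N+:3][O-:5]`, is a chain of four atoms: a chlorine on C9, a triple bond from C9 to N3, and O5 on N3. As drawn, N3 carries a formal positive charge and O5 a formal negative charge. The nitrile, `FC(F)(F)Oc1ccc([C:7]#[N:4])cc1`, is a benzene ring with two groups para to each other: the cyano group, in which C7 is triple-bonded to N4, and a trifluoromethoxy group, joined to the ring through its oxygen. The benzene ring and the trifluoromethoxy group keep their bonds as drawn; all that reacts in this molecule is the cyano group.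

Now the changes. Two bonds form. C9-N4 joins the carbon of the nitrile oxide to the nitrogen of the cyano group, and O5-C7 joins the oxygen of the nitrile oxide to the cyano carbon. C9-N3 and N4-C7 are each drawn as triple bonds in the reactants and as ring bonds in the product. N3-O5 is drawn as a single bond on both sides. At the reacting atoms, C9 keeps its chlorine and C7 keeps its aryl group, while N3, N4 and O5 carry no substituent. The product is a neutral heterocycle with the chlorine on C9 and the aryl group on C7, and the formal charges of the nitrile oxide are gone from it.

Counted from the separated molecules; in this class two molecules meet at the saddle point; all at B3LYP-D3(BJ)/def2-SVP in the gas phase, the geometries and harmonic frequencies too. The energy that vibrations keep at absolute zero, the zero-point energy, differs between starting point and saddle point: that difference is added. A correction of +0.7 kcal/mol leads from 6.5 kcal/mol in electronic energy to 7.2 kcal/mol with zero-point energy. 56 reactions counted for the class: a median correction of +0.7 kcal/mol, four in five between +0.4 kcal/mol and +1.2 kcal/mol. Among these reactions a correction of +0.7 kcal/mol brought the electronic barrier to the one with zero-point energy, within a margin of 0.5 kcal/mol, in at least four cases in five. Here: 6.5 kcal/mol plus 0.7 kcal/mol makes 7.2 kcal/mol, against 7.2 kcal/mol computed: 0.0 kcal/mol apart, inside the margin.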